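Let us put the step on the board: `C[Se:9]c1ncco1.Clc1ccc([C:1](=[O:5])[O:4][OH:8])cc1>>C[Se@@:9](c1ncco1)=[O:8].Clc1ccc([C:1]([OH:5])=[O:4])cc1`. Partner A is `C[Se:9]c1ncco1`, which bears Se9, and partner B is `[O:5]=[C:1]([O:4][OH:8])c1ccc(Cl)cc1`, which bears C1, O4, O5, H8 and O8. Se9 carries a methyl group and a ring that holds a nitrogen and an oxygen, and it is bonded to the ring carbon between those two atoms. On partner B, O8 bears H8 and is bonded to O4. O4 sits on C1, and C1 also carries the doubly drawn O5 and a benzene ring with a chlorine opposite. As drawn, from left to right, this step is an oxidation of a selenide to the selenoxide by a peracid.

Now we compare the two sides. Se9-O8 forms and H8-O5 forms, while O8-H8 breaks and O8-O4 breaks, all in the same step. As drawn, O4-C1 rises to a double bond and C1-O5 drops to a single bond. So H8 leaves O8 for O5, and O8 ends up on selenium.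

That leaves us with three questions. Which partner gives electrons? How far has each of the four bonds come at the saddle point? And does H8 move while O8 reaches selenium, or does it wait?

We need one convention here: charges are IAO charges and bond orders are Wiberg bond orders in the IAO basis, at B3LYP-D3(BJ)/def2-SVP.

Take the electrons. The gap from the HOMO of partner A to the LUMO of partner B at B3LYP-D3(BJ)/def2-SVP, 3.8 eV, is smaller than the gap from the HOMO of partner B to the LUMO of partner A at B3LYP-D3(BJ)/def2-SVP, 7.2 eV. Partner A has given up 0.44 e of charge at the transition state. Se9 carries a charge of 0.24 e on Se9 at the reactant end of the path and then a charge of 0.57 e on Se9 at the transition state.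

Now the saddle point itself, which has a single imaginary frequency of 296i cm-1. The optimised structure has lengths of 2.23 Å for Se9-O8 and 1.68 Å for H8-O5 and 1.00 Å for O8-H8 and 1.81 Å for O8-O4 at the transition state. For comparison, the start of the path has O8-O4 measuring 1.43 Å at the reactant end of the path and O8-H8 measuring 0.99 Å. What moves in the imaginary mode? O8-O4 makes up 52% of the stretching of the four forming and breaking bonds in the imaginary mode, and Se9-O8 makes up 47% of the stretching of the four forming and breaking bonds in the imaginary mode. And H8? O8-H8 makes up 0% of the stretching of the four forming and breaking bonds in the imaginary mode.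

How far has each bond come? Se9-O8 has made 38% of its change in bond order at the transition state, and O8-O4 has made 47% of its change in bond order. On the side of the hydrogen, H8-O5 has made 10% of its change in bond order, and O8-H8 has made 8% of its change in bond order. On average the four forming and breaking bonds stand at 26% of their change in bond order, and this is an early transition state. As for the sequence, along the path O8-H8 lags behind O8-O4, and along the path H8-O5 and O8-H8 change together. The path has a single stage.

How high is the climb, and where does the step end? Now the energies: what follows is free energy (low modes after Grimme, 1 M) at ωB97M-V/def2-TZVP on geometries from B3LYP-D3(BJ)/def2-SVP in the gas phase wherever nothing else is named, with each barrier counted from the complex of the two partners. The calculation gives a 22.5 kcal/mol barrier above the complex of the two partners, in free energy (low modes after Grimme, 1 M) at ωB97M-V/def2-TZVP//B3LYP-D3(BJ)/def2-SVP in the gas phase. The step ends with a reaction energy of -34.4 kcal/mol between the minima at the two ends of the path, in free energy (low modes after Grimme, 1 M) at ωB97M-V/def2-TZVP//B3LYP-D3(BJ)/def2-SVP in the gas phase.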